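The forecaster could see the two drawn structures, the bonds that change, the level of theory and the medium; it could see no energy, no length and no bond order from the calculation. The reactant is `CO[C:1](N)([C-:3]=[NH2+:8])[C:5](N)=O`, the product `CO/[C:1](N)=[C:3](/[C:5](N)=O)[NH2:8]`. In the reactant C1 carries a methoxy group, an amino group, the carboxamide carbon C5 and the carbon C3. C3 is drawn with a negative formal charge and a double bond to N8, which is drawn with a positive formal charge. In the product the carboxamide group stands on C3. The bond C5-C1 breaks and the bond C3-C5 forms. The bond C3-C1 rises to a double bond, and the bond C3-N8 drops to a single bond. The three carbons C1, C3 and C5 make up a ring of three atoms at the transition state.

The forecaster pictured C3 as a singlet carbene centre stabilised by the lone pair of its nitrogen neighbour. It reasoned that the carboxamide group would shift from one carbon to the next through a bridged arrangement of the three carbons. The forecaster argued that the filled orbital on the carbene carbon should attack the carbonyl carbon of the migrating group. It thought that a migrating group of the acyl type should move readily. Against this, the forecaster reasoned that donation from nitrogen would stabilise the carbene and make it reluctant to react. It reasoned further that the donor groups on the origin carbon would reduce the need to break the old bond. The barrier was expected to result from the balance of these opposing effects.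

The forecaster expected a product with several conjugated donor and acceptor groups to lie well below the reactant in energy. It concluded that the transition state should therefore come early. The old bond was expected to be only somewhat stretched there, and the new contact was expected to be still long. The migrating group would then bridge unevenly, and the forecaster pictured it closer to its origin.

The geometry of the saddle point comes next. The calculation gives C3-C5 at 1.99 Å and C5-C1 at 1.92 Å at the transition state. For reference, it gives a C5-C1 distance of 1.56 Å at the reactant end of the path and a C3-C5 distance of 1.47 Å at the product end of the path. As to the course of the migration, the path runs in one stage.

How far each bond has changed is read from bond orders; by bond order is meant the Wiberg bond order in the IAO basis, by charge the IAO charge, at B3LYP-D3(BJ)/def2-SVP. The calculation gives a bond order of 0.39 for C3-C5 at the transition state and a bond order of 0.42 for C5-C1. The two flanking bonds show a bond order of 1.32 for C3-N8 and a bond order of 1.22 for C3-C1. Expressed as progress, C3-C5 stands at 35% of its change in bond order, and C5-C1 stands at 53% of its change in bond order. In the calculation, on average the two forming and breaking bonds stand at 44% of their change in bond order, with a synchronicity of 0.80 at the transition state. The charges on the migrating carbon are C5 with a charge of 0.42 e at the reactant end of the path and C5 with a charge of 0.39 e at the transition state.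

The energies remain, and energies are given in electronic energy at M06-2X/def2-TZVP//B3LYP-D3(BJ)/def2-SVP in the gas phase, unless something else is named, and a barrier is counted from the minimum at the reactant end of the path. The calculation gives a 22.2 kcal/mol barrier in electronic energy above the minimum at the reactant end of the path at M06-2X/def2-TZVP//B3LYP-D3(BJ)/def2-SVP in the gas phase. For the whole step it gives a reaction energy of -41.3 kcal/mol in electronic energy between the minima at the two ends of the path at M06-2X/def2-TZVP//B3LYP-D3(BJ)/def2-SVP in the gas phase.

The guesses can now be taken one by one. On the forming bond, the blind forecast of 2.05 Å for C3-C5 at the transition state came out 0.06 Å too long, which counts as a hit. On the breaking bond, the forecast of 1.78 Å for C5-C1 came out 0.14 Å too short, which counts as a hit. On the place of the saddle point along the path, the blind forecast that the transition state would be early does not hold: the transition state is central. On the height of the climb, the blind forecast of 16.0 kcal/mol for the barrier in electronic energy above the minimum at the reactant end of the path at M06-2X/def2-TZVP//B3LYP-D3(BJ)/def2-SVP in the gas phase came out 6.2 kcal/mol too low.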